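The first thing the forecaster thought of on seeing the structures was the boron atom and the empty orbital it should carry. The step is drawn as `CC[C:5](=[O:1])[C:8](C)(C)[B:9](C)C>>CC[C:5]([O:1][B:9](C)C)=[C:8](C)C`. The step drawn here, read from left to right, is a 1,3-shift of boron from carbon to oxygen in an alpha-boryl ketone. B9 carries two methyl groups and is bonded to C8, which also bears two methyl groups and is joined to the carbonyl carbon C5. C5 in turn bears an ethyl group and the oxygen O1. Between the two sides of the arrow, B9-C8 breaks and B9-O1 forms, while C5-O1 drops to a single bond and C8-C5 rises to a double bond.

The forecaster reasoned that the empty orbital on B9 would accept a lone pair of the carbonyl oxygen. It pictured B9 bridging C8 and O1 at the transition state. The forecaster argued that a bond from boron to oxygen would be considerably stronger than one from boron to carbon, and it expected a strongly exothermic step. The forecaster reasoned that the alkyl groups on C5 and C8 would stabilize the new double bond. The forecaster concluded that such a step should reach its transition state early, with the forming bond still long and the breaking bond only somewhat stretched. The forecaster judged that an empty orbital already near the oxygen would make the migration easy, and that the intramolecular geometry would help as well.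

How high is the saddle point, and what does it look like? Unless the sentence names something else, read every energy as electronic energy at ωB97M-V/def2-TZVP on geometries from B3LYP-D3(BJ)/def2-SVP in the gas phase and every barrier as measured from the minimum at the reactant end of the path. The path has a single stage, and its saddle point carries a single imaginary frequency of 258i cm-1. The climb to that saddle point comes to an 8.6 kcal/mol barrier at ωB97M-V/def2-TZVP//B3LYP-D3(BJ)/def2-SVP in the gas phase, in electronic energy, above the minimum at the reactant end of the path. The blind forecast of 14.0 kcal/mol for the barrier in electronic energy above the minimum at the reactant end of the path at ωB97M-V/def2-TZVP//B3LYP-D3(BJ)/def2-SVP in the gas phase proved 5.4 kcal/mol too high. The other end of the path, `CCC(OB(C)C)=C(C)C`, comes with a reaction energy of -21.3 kcal/mol at ωB97M-V/def2-TZVP//B3LYP-D3(BJ)/def2-SVP in the gas phase, in electronic energy, between the minima at the two ends of the path.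

The geometry of the saddle point can now be read one bond at a time. The finished boron-oxygen bond in the calculation has B9-O1 measuring 1.37 Å at the product end of the path, and the optimised saddle point has B9-O1 measuring 1.56 Å at the transition state. The forecast of 1.85 Å for B9-O1 proved 0.29 Å too long. On the side of the bond that breaks, the path opens with B9-C8 measuring 1.61 Å at the reactant end of the path, and the saddle point has B9-C8 measuring 1.93 Å at the transition state. The forecast of 1.90 Å for B9-C8 proved 0.03 Å too short, which counts as a hit. In the motion that carries the molecule across the saddle point, of the stretching of the two forming and breaking bonds in the imaginary mode, B9-C8 makes up 85%.

The look of the transition state is the remaining question, and it calls for one more convention: the bond orders are of Wiberg's kind, in the IAO basis and the charges are IAO charges, at B3LYP-D3(BJ)/def2-SVP. Boron enters with a charge of 0.36 e on B9 at the reactant end of the path, and the saddle point has a charge of 0.31 e on B9 at the transition state. Oxygen enters with a charge of -0.42 e on O1 at the reactant end of the path, and the saddle point has a charge of -0.38 e on O1 at the transition state. For the two bonds drawn as forming and breaking, the computed structure has B9-O1 with a bond order of 0.72 and B9-C8 with a bond order of 0.50. Along the chain of O1, C5 and C8, the same structure has C8-C5 with a bond order of 1.29 and C5-O1 with a bond order of 1.28. B9-O1 has covered 58% of the way to its product bond order, and B9-C8 has covered 46% of the way to its product bond order. On average the two forming and breaking bonds stand at 52% of their change in bond order. The blind forecast that the transition state would be early does not hold: the transition state is central.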